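In `[OH+]=[C:2]([CH:4]=[CH2:3])[C:8](c1ccoc1)=[CH2:9]>>O[C:2]1=[C:8](c2ccoc2)[CH2:9][CH2:3][CH+:4]1`, the bond to be made is C3-C9, and the two carbon-carbon double bonds to be reduced to single bonds are C3-C4 and C8-C9. As drawn, from left to right, this step is a Nazarov cyclisation. The reactant is an open-chain cation, a protonated carbonyl compound: the formal positive charge stands on the oxygen, and this oxygen, which bears one hydrogen, is doubly bonded to C2. Two arms leave C2. One is a vinyl group, in which C4 bears one hydrogen and is doubly bonded to the methylene end C3. The other begins at C8, which bears a furan ring and is doubly bonded to the methylene end C9. The furan ring is attached through a carbon that is not adjacent to its ring oxygen, and it carries no further substituent. C2 and C8 bear no hydrogen in the reactant, while C3 and C9 each bear two hydrogens and nothing else beyond their double bonds. C3-C9 forms between these two methylene ends. C3-C4 drops to a single bond, and C8-C9 drops to a single bond. No hydrogen changes its atom in this step, and both sides of the arrow carry one positive formal charge. The product holds a new five-membered carbocycle with the ring atoms C2, C8, C9, C3 and C4. In it, C2 bears a hydroxyl group and a double bond to C8, which still bears the furan ring, C3 and C9 are ring methylene groups, and C4 bears one hydrogen and the formal positive charge. On geometries from B3LYP-D3(BJ)/def2-SVP throughout: electronic energies in the gas phase, with barriers from the reactant at its lowest located minimum. This step's barrier is 15.4 kcal/mol at B3LYP/def2-SVP and 14.6 kcal/mol at B3LYP-D3(BJ)/def2-SVP: it moves by -0.8 kcal/mol. For that change the class's median is -1.5 kcal/mol over 73 steps computed alike; eight of ten lie between -2.3 kcal/mol and -0.6 kcal/mol; this step lies inside that span. What to allow for on a next step of this class computed alike: 0.9 kcal/mol around the barrier at B3LYP/def2-SVP with the class's median added, as in eight of ten or more of these steps. For this step the sum is 13.9 kcal/mol and the barrier at B3LYP-D3(BJ)/def2-SVP 14.6 kcal/mol: 0.7 kcal/mol apart, within the allowance; without the median added the miss is 0.8 kcal/mol; this step is itself among the 73 steps counted.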